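What does a group change in a ring-forming step when it stands on neither of the atoms that gain a bond?

The case is this reaction, drawn for the 4-fluorophenyl member: `FC(F)(F)/[CH:2]=[CH:9]/[CH:8]=[CH2:7].Fc1ccc(C[CH:6]=[O:1])cc1>>Fc1ccc(C[C@H:6]2[C@@H:2](C(F)(F)F)[CH:9]=[CH:8][CH2:7][O:1]2)cc1`. The diene `[CH2:7]=[CH:8]/[CH:9]=[CH:2]/C(F)(F)F` carries a trifluoromethyl group on C2 and ends at the methylene carbon C7; the aldehyde `[O:1]=[CH:6]Cc1ccc(F)cc1` brings the carbon C6 and its oxygen O1. Two bonds form, C2-C6 and C7-O1, and these close the six-membered ring of `Fc1ccc(C[C@@H:6]2[O:1][CH2:7][CH:8]=[CH:9][C@@H:2]2C(F)(F)F)cc1`, made up of O1, C6, C2, C9, C8 and C7. C6-O1, C2-C9 and C8-C7 each drop to a single bond, and C9-C8 rises to a double bond.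

In the dimethylcarbamoyl member the aldehyde is `CN(C)C(=O)C[CH:6]=[O:1]` and the product is `CN(C)C(=O)C[C@H:6]1[O:1][CH2:7][CH:8]=[CH:9][C@H:2]1C(F)(F)F`; the diene stays as it was. The one change is the group on the methylene attached to C6. That methylene stands next to C6, an atom that gains a bond, and the group is attached to the methylene and to no reacting atom. The 4-fluorophenyl group joins through a ring carbon, the dimethylcarbamoyl group through its carbonyl carbon.

Three things are open. Does the barrier respond to this exchange, and in which direction? What becomes of the transition state? Where does the step end in each member?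

Energies are given in electronic energy at ωB97M-V/def2-TZVP//B3LYP-D3(BJ)/def2-SVP in the gas phase and a barrier is counted from the separated molecules, unless something else is named. In the calculation, going from the dimethylcarbamoyl member to the 4-fluorophenyl member lowers the barrier in electronic energy above the separated molecules at ωB97M-V/def2-TZVP//B3LYP-D3(BJ)/def2-SVP in the gas phase by 2.4 kcal/mol, from 25.2 kcal/mol to 22.8 kcal/mol.

Now the two transition states. In each member the reacting atoms form a ring of six atoms, and the shape is endo. The group stands beside C6. The bond to ask about next is C2-C6: how long is it in each member, and what charge sits on C2 and on C6? Then comes C7-O1, the other new bond: how long is it, and what charge do C7 and O1 carry?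

The charges are IAO charges and the bond orders are of Wiberg's kind, in the IAO basis, at B3LYP-D3(BJ)/def2-SVP. The two members are about the same in the C2-C6 distance, the C7-O1 distance, the charge on C2, the charge on C7, the charge on C6 and the charge on O1, all at the transition state. Along the path, the transition state is central in both members.

Turning to the two products, the reaction energy in electronic energy between the separate, relaxed molecules of the two sides at ωB97M-V/def2-TZVP//B3LYP-D3(BJ)/def2-SVP in the gas phase for the 4-fluorophenyl member, -26.4 kcal/mol, is higher than that for the dimethylcarbamoyl member, -30.0 kcal/mol.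

How far does the effect on the barrier hang on the method? The barrier in electronic energy above the separated molecules at B3LYP-D3(BJ)/def2-SVP in the gas phase for the 4-fluorophenyl member, 15.1 kcal/mol, is lower than that for the dimethylcarbamoyl member, 18.8 kcal/mol.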